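`C[N:6]=[C:2]=Nc1cccc(C(F)(F)F)c1.C[C:4](=[O:8])[OH:1]`

Two bonds to make, N6-H1 and C2-O8, and one to break, O1-H1, in this reaction: `C[N:6]=[C:2]=Nc1cccc(C(F)(F)F)c1.C[C:4](=[O:8])[OH:1]>>C[NH:6]/[C:2](=N/c1cccc(C(F)(F)F)c1)[O:8][C:4](C)=[O:1]`. The step drawn here, read from left to right, is an addition of a carboxylic acid to a carbodiimide over a ring of six, giving the O-acylisourea.

I read the atoms. C2 is the central carbon of the carbodiimide. It is flanked by N6, which bears the methyl group, and by the nitrogen that bears the aryl ring with its trifluoromethyl group. C4 is the acid carbon, with O8 drawn double and O1 drawn single and carrying H1. H1 has to travel from O1 to N6. O8 has to reach C2. Then N6-C2 drops to a single bond, O8-C4 drops to a single bond, and C4-O1 rises to a double bond. The nitrogen on the aryl side stays drawn double to C2.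

Now the energy. I work with one set of structures: the saddle point and the minima on both sides were optimised at B3LYP-D3(BJ)/def2-SVP, and every other level is a single point on those geometries. Two questions stand open. How high is the barrier? How far does the number differ from level to level?

What follows is electronic energy at B3LYP-D3(BJ)/def2-SVP in the gas phase, with each barrier counted from the separated molecules, wherever nothing else is named. My starting point in the calculation is a barrier that comes to 2.0 kcal/mol above the separated molecules, in electronic energy at B3LYP-D3(BJ)/def2-SVP in the gas phase. I swap the basis set on the same geometries and get a barrier that comes to 3.4 kcal/mol above the separated molecules, in electronic energy at B3LYP-D3(BJ)/6-31G(d)//B3LYP-D3(BJ)/def2-SVP in the gas phase. I swap the basis set once again on those geometries and get a barrier that comes to 8.1 kcal/mol above the separated molecules, in electronic energy at B3LYP-D3(BJ)/def2-TZVP//B3LYP-D3(BJ)/def2-SVP in the gas phase. Now I change functional and basis set in one move, and the calculation has a barrier that comes to 9.6 kcal/mol above the separated molecules, in electronic energy at ωB97X-D/6-311+G(d,p)//B3LYP-D3(BJ)/def2-SVP in the gas phase.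

What about the two ends of the step? I begin with a -22.8 kcal/mol reaction energy between the separate, relaxed molecules of the two sides, in electronic energy at B3LYP-D3(BJ)/def2-SVP in the gas phase. The next basis set gives a -23.5 kcal/mol reaction energy between the separate, relaxed molecules of the two sides, in electronic energy at B3LYP-D3(BJ)/6-31G(d)//B3LYP-D3(BJ)/def2-SVP in the gas phase. The one after it gives a -15.8 kcal/mol reaction energy between the separate, relaxed molecules of the two sides, in electronic energy at B3LYP-D3(BJ)/def2-TZVP//B3LYP-D3(BJ)/def2-SVP in the gas phase. The other functional with its basis set gives a -19.1 kcal/mol reaction energy between the separate, relaxed molecules of the two sides, in electronic energy at ωB97X-D/6-311+G(d,p)//B3LYP-D3(BJ)/def2-SVP in the gas phase.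

Now I take each barrier against the level of the geometry, in the same order. I start with the first basis set I swapped in: set against B3LYP-D3(BJ)/def2-SVP, B3LYP-D3(BJ)/6-31G(d)//B3LYP-D3(BJ)/def2-SVP raises the barrier, counted from the separated molecules, by 1.4 kcal/mol; both barriers are in electronic energy in the gas phase. Then the second one: set against B3LYP-D3(BJ)/def2-SVP, B3LYP-D3(BJ)/def2-TZVP//B3LYP-D3(BJ)/def2-SVP raises the barrier, counted from the separated molecules, by 6.1 kcal/mol; both barriers are in electronic energy in the gas phase. Last comes the other functional with its basis set: set against B3LYP-D3(BJ)/def2-SVP, ωB97X-D/6-311+G(d,p)//B3LYP-D3(BJ)/def2-SVP raises the barrier, counted from the separated molecules, by 7.6 kcal/mol; both barriers are in electronic energy in the gas phase.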